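`C(/CCC)(c1ccc(C(C)(C)C)cc1)=[CH:1]/[C:5](=[O:3])[NH:2][c:6]1cc2OCCOc2cc1`

We start with two ring systems on the board: a benzene ring carrying a tert-butyl group, and a benzene ring fused along one edge to a dioxane ring. The first ring sits on an alkene carbon that also bears a propyl chain, and the partner of that carbon is C1. From C1 we step to the carbonyl carbon C5, then to N2, and N2 holds the fused system through C6. Here is the molecule: `C(/CCC)(c1ccc(C(C)(C)C)cc1)=[CH:1]/[C:5](=[O:3])[NH:2][c:6]1cc2OCCOc2cc1`

We read the moving part as C5-N2. The step is a rotation around the bond from carbon to nitrogen in an N-aryl amide. On C5 we mark O3, and on N2 we mark H2 and C6; these are the atoms we follow. The source of the energies and coordinates is the neural network potential OrbMol v2.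

A forecaster was given the drawing, the type of step and a note on the start, and no number. It reasoned that C5-N2 held partial double-bond character, because the electron pair on N2 fed into the carbonyl, and that turning the bond broke this donation, leaving a barrier that was essentially the lost resonance, adjusted by whatever else competed for that pair. It noted that the start had C6 on the oxygen side and that the end put H2 there with the ring beside C1, and it took the end to be the higher form, a difference that did not reduce a barrier counted from the lower side. It judged that the aryl ring on N2 drained the lone pair and lowered the barrier noticeably against an alkyl amide, although the electron-rich fused ring drained less than plain phenyl and gave a little back. The alkene on C5, it reasoned, donated into the carbonyl, made it a poorer acceptor and lowered the barrier a little further. It also credited the saddle with some compensation, as the released lone pair could conjugate with the ring. It dismissed the bulky alkene as adding little strain, sitting one atom away with its vinyl hydrogen facing the amide, and it pictured the bond stretching at the saddle around a pyramidalised nitrogen.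

How far up do we climb? The zero is the starting form, in gas-phase electronic energy. The computation shows a saddle point 15.1 kcal/mol above the start. The path began from a single starting conformer. On the barrier the forecaster offered 15.5 kcal/mol, which is 0.4 kcal/mol too high. End minus start is 0.8 kcal/mol, too little to call one the lower.

Where do the groups on N2 go? C6 and H2 trade places: C6 is on the side of O3 in the form it leaves, H2 in the form it reaches. At the saddle point the dihedral angle O3-C5-N2-H2 comes to 69°; it is about 175° in the form it leaves and about 5° in the form it reaches. The torsion O3-C5-N2-C6 goes from about 5° through -58° in the transition state to about -170°. At the transition state both groups on N2 lean toward O3, one on each face of the carbonyl plane.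

What does the axis do? C5-N2 moves from 1.37 Å through 1.46 Å at the saddle point to 1.37 Å. On the axis at the transition state the forecaster said 1.43 Å, which is 0.03 Å too short. In the form it leaves the angle sum at N2 is 360°, at the transition state about 335°, in the form it reaches 360°. C5-O3 stands at 1.21 Å at the saddle point, against 1.22 Å in the form it leaves and 1.22 Å in the form it reaches. At the saddle point C5-C1 is 1.47 Å; it is 1.48 Å in the form it leaves and 1.48 Å in the form it reaches. OrbMol v2 imitates ωB97M-V in def2-TZVPD. N2-C6 turns as well on the way. Only one of the two ways over the top was computed.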